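Take nothing on trust beyond the drawing: `N#CCS[C:6]([O:2][CH2:7][CH:1]=[CH2:4])=[S:8]>>N#CCS[C:6](=[O:2])[S:8][CH2:4][CH:1]=[CH2:7]`. C6 carries three heteroatoms: O2, S8 and a further sulfur that bears a methylene with the cyano group. That further sulfur stays in place on both sides. O2 bears the allylic chain through C7, the chain runs on to C1 and it ends in the methylene C4. S8 is doubly bonded to C6 in the reactant. S8-C4 forms and O2-C7 breaks. C6-O2 rises to a double bond, S8-C6 drops to a single bond, C7-C1 rises to a double bond and C1-C4 drops to a single bond.

The step drawn here, read from left to right, is a concerted [3,3] rearrangement of an O-allylic thiono compound to the S-allylic thiolo compound.

What does that name leave open? How long are the two bonds at the saddle point, how far has each come, and does one of them move on ahead of the other? At the transition state the reacting atoms form a ring of six atoms, in a chair shape, and the path runs in one stage. The optimised saddle point has 2.73 Å for S8-C4 and 1.90 Å for O2-C7 at the transition state. Against what should those lengths be held? The bond that breaks starts with O2-C7 at 1.45 Å at the reactant end of the path, and the one that forms ends with S8-C4 at 1.85 Å at the product end of the path.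

Two different bonds still need a common measure. Bond orders are Wiberg bond orders in the IAO basis and charges are IAO charges, at B3LYP-D3(BJ)/def2-SVP. On that measure the saddle point has a bond order of 0.22 for S8-C4 at the transition state and a bond order of 0.43 for O2-C7. S8-C4 has covered 22% of the way to its product bond order, and O2-C7 has covered 51% of the way to its product bond order. Which of the two is in front, then? Along the path S8-C4 lags behind O2-C7. And where does the saddle point stand between the two ends of the path? On average the two forming and breaking bonds stand at 37% of their change in bond order at the transition state. The saddle point is early. The calculation adds a synchronicity of 0.61 at the transition state.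

As the bond to C7 stretches, does O2 take up charge? The calculation sets a charge of -0.30 e on O2 at the reactant end of the path beside a charge of -0.39 e on O2 at the transition state. What of S8, the atom that receives C4? For that atom the comparison is a charge of -0.16 e on S8 at the reactant end of the path beside a charge of -0.14 e on S8 at the transition state.

Only now comes the height of the climb, and a sceptic asks how much it hangs on the method. The level here is ωB97X-D/def2-TZVP//B3LYP-D3(BJ)/def2-SVP in the gas phase and the kind of energy electronic energy with zero-point energy, save where another is named; a barrier is measured from the minimum at the reactant end of the path. On the geometries optimised at B3LYP-D3(BJ)/def2-SVP, the saddle point's and those of the minima on both sides, the barrier in electronic energy with zero-point energy above the minimum at the reactant end of the path in the gas phase comes to 20.0 kcal/mol at B3LYP-D3(BJ)/def2-SVP, 21.0 kcal/mol at B3LYP/6-31G(d), 24.6 kcal/mol at M06-2X/6-311+G(d,p), 25.7 kcal/mol at M06-2X/def2-TZVP and 24.8 kcal/mol at ωB97X-D/def2-TZVP.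

And where does the step end? The calculation closes it with a reaction energy of -14.1 kcal/mol in electronic energy with zero-point energy between the minima at the two ends of the path at ωB97X-D/def2-TZVP//B3LYP-D3(BJ)/def2-SVP in the gas phase.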